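The bonds at stake in `O=[C:5]1[CH2:7][C:1](Cl)=[C:4](Cl)[CH2:2][O:6]1>>O=[C:5]=[O:6].Cl[C:1](=[CH2:7])[C:4](Cl)=[CH2:2]` are C7-C5 and C2-O6, which break, and C7-C1, C4-C2, O6-C5 and C1-C4, which change their order. As drawn, from left to right, this step is a retro-hetero-Diels-Alder loss of carbon dioxide from a 3,6-dihydro-2-pyranone to a diene. The reactant is a six-membered ring with one oxygen atom in it. Going round from the carbonyl carbon C5, the ring runs through the methylene carbon C7, the alkene carbons C1 and C4, the methylene carbon C2 and the ring oxygen O6, which is bonded to C5. C5 bears two oxygen atoms, O6 and an unlabelled carbonyl oxygen, and this makes the ring a cyclic ester. The ring's one carbon-carbon double bond is C1-C4, and each of its carbons carries one chlorine atom. C7 and C2 each carry two hydrogen atoms, and these stay in place through the step as drawn. C7-C5 is the ring bond between a methylene carbon and the carbonyl carbon, and C2-O6 is the ring bond between the other methylene carbon and the ester oxygen. With both broken, the ring is gone and two fragments remain: C5 with its two oxygen atoms, and the four-carbon chain C7, C1, C4, C2. In the chain, C7-C1 rises to a double bond, C4-C2 rises to a double bond, and C1-C4 drops to a single bond. This chain is the open diene `[CH2:7]=[C:1](Cl)[C:4](=[CH2:2])Cl`, with a chlorine atom on each inner carbon and a methylene end at C7 and at C2. In the other fragment O6-C5 rises to a double bond, and C5 now bears two double bonds to oxygen, as carbon dioxide, `O=C=O`. Barriers from the reactant at its lowest located minimum, in electronic energy, in the gas phase, on geometries optimised at B3LYP-D3(BJ)/def2-SVP. Between B3LYP-D3(BJ)/def2-SVP and B3LYP-D3(BJ)/def2-TZVP this step's barrier moves by -2.7 kcal/mol: from 42.2 kcal/mol to 39.5 kcal/mol. Its class, 476 steps computed alike, has a median of -2.9 kcal/mol for that change, with eight of ten from -3.5 kcal/mol to -2.3 kcal/mol: this step lies inside that span. In eight of ten or more of these steps the class's median, added to the barrier at B3LYP-D3(BJ)/def2-SVP, gave the barrier at B3LYP-D3(BJ)/def2-TZVP to within 0.6 kcal/mol: on a next step of the class computed alike allow for that much. On this step itself 42.2 kcal/mol with the median added gives 39.3 kcal/mol, 0.2 kcal/mol from the 39.5 kcal/mol at B3LYP-D3(BJ)/def2-TZVP: within that allowance.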